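Groups at the reacting atoms, read straight off the drawing: `C/[CH:3]=[CH:5]\OC(F)(F)F.N#Cc1cccc([C:6](=[O:1])[O:8][OH:2])c1>>C[C@@H:3]1[C@H:5](OC(F)(F)F)[O:2]1.N#Cc1cccc([C:6]([OH:1])=[O:8])c1`. As drawn, from left to right, this step is an epoxidation of an alkene by a peracid (the Prilezhaev reaction). The alkene carbons are C3 and C5. C3 bears a methyl group and one hydrogen; C5 bears one hydrogen and the oxygen of a trifluoromethoxy group, an ether oxygen directly on a reacting carbon. The methyl and trifluoromethoxy groups are drawn cis across the C3-C5 double bond. The other molecule is the peracid, built on a benzene ring. C6 is bonded to that ring, carries O1 as its carbonyl oxygen and has a single bond to O8. O8 is bonded to O2, and O2 carries H2. The reacting atoms of the peracid are therefore the chain O1, C6, O8, O2 and H2. The cyano group stands on the ring, meta to the carbon that bears C6, and is bonded to none of these atoms.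

Now the changes, eight bonds in this one step. O2 is the oxygen that the alkene receives: C3-O2 forms, C5-O2 forms, and C3-C5 drops to a single bond. O2 parts from both of its old partners: O2-O8 breaks and O2-H2 breaks. H2 finds a new partner in O1, as H2-O1 forms. At the carbonyl carbon, C6-O1 drops to a single bond and O8-C6 rises to a double bond. New in the products are the three-membered ring of C3, C5 and O2, an epoxide in which C3 keeps its methyl group and C5 its trifluoromethoxy group, and a carboxylic acid with O1 as its hydroxyl oxygen and O8 as its carbonyl oxygen.

Counted from the separated molecules; in this class two molecules meet at the saddle point; all at B3LYP-D3(BJ)/def2-SVP, geometries and harmonic frequencies too, as ideal gases at 298.15 K and 1 atm each. The Gibbs free energy of activation is the electronic barrier plus the changes in zero-point energy and thermal enthalpy, plus the entropy term, which is minus the temperature times the change in entropy. 10.2 kcal/mol in electronic energy, 21.8 kcal/mol in free energy: a correction of +11.6 kcal/mol. Two molecules become one unit at the saddle point, so free motion turns into vibration: the entropy term alone comes to +11.8 kcal/mol. Over 177 counted reactions of the class: a median of +10.8 kcal/mol, +10.2 kcal/mol to +11.8 kcal/mol for four in five; here it lies inside that range. Adding 10.8 kcal/mol to the electronic barrier of each of these reactions gave the one in free energy to within 1.0 kcal/mol in at least four cases in five: the margin to keep. This reaction's own sum, 21.0 kcal/mol, misses the computed 21.8 kcal/mol by 0.8 kcal/mol: inside the margin.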